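`C1COC([C:8]([S:1][CH2:6][CH:2]=[CH2:5])=[CH2:9])O1`

Let us start with the ring of atoms in which the bonds change: S1, C6, C2, C5, C9 and C8. We draw the reactant `[CH2:5]=[CH:2][CH2:6][S:1][C:8](=[CH2:9])C1OCCO1` and walk round it. S1 is bonded to C8 and to the methylene carbon C6. C6 is joined to C2, and C2 carries a double bond to the terminal carbon C5. On the other side of sulfur, C8 carries a double bond to its own terminal carbon C9, and C8 also holds the dioxolane ring, which takes no part in what changes. With labels the whole step is `C1COC([C:8]([S:1][CH2:6][CH:2]=[CH2:5])=[CH2:9])O1>>C1COC([C:8](=[S:1])[CH2:9][CH2:5][CH:2]=[CH2:6])O1`.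

Now we read off what has to happen. C9-C5 forms, and that is the one new bond. S1-C6 breaks. C8-S1 rises to a double bond, and C6-C2 rises to a double bond. C9-C8 drops to a single bond, and C2-C5 drops to a single bond. The product `[CH2:6]=[CH:2][CH2:5][CH2:9][C:8](=[S:1])C1OCCO1` is a thioketone with a butenyl chain on C8. At the saddle point the reacting atoms form a ring of six atoms, in the boat shape, and that structure and the minima on both sides were optimised at B3LYP-D3(BJ)/def2-SVP.

Here is what we want to put on the board. How high is the barrier of this step? And by how much does that number differ when the energy is taken again at other levels? A word on conventions before any energy: what follows is electronic energy at B3LYP-D3(BJ)/def2-SVP in the gas phase wherever nothing else is named, with each barrier counted from the reactant at its lowest located minimum.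

We take the shifts in turn, beginning with the levels whose names stand closest to the geometry's own. Without the dispersion term in the name, set against B3LYP-D3(BJ)/def2-SVP, B3LYP/def2-SVP//B3LYP-D3(BJ)/def2-SVP raises the barrier, counted from the reactant at its lowest located minimum, by 2.5 kcal/mol, both in electronic energy in the gas phase. With the other basis set, set against B3LYP-D3(BJ)/def2-SVP, B3LYP-D3(BJ)/def2-TZVP//B3LYP-D3(BJ)/def2-SVP raises the barrier, counted from the reactant at its lowest located minimum, by 1.9 kcal/mol, both in electronic energy in the gas phase.

Then we turn to the remaining three names. Set against B3LYP-D3(BJ)/def2-SVP, ωB97X-D/def2-SVP//B3LYP-D3(BJ)/def2-SVP raises the barrier, counted from the reactant at its lowest located minimum, by 6.2 kcal/mol, both in electronic energy in the gas phase. Set against B3LYP-D3(BJ)/def2-SVP, ωB97X-D/6-311+G(d,p)//B3LYP-D3(BJ)/def2-SVP raises the barrier, counted from the reactant at its lowest located minimum, by 6.6 kcal/mol, both in electronic energy in the gas phase. Set against B3LYP-D3(BJ)/def2-SVP, ωB97M-V/def2-TZVP//B3LYP-D3(BJ)/def2-SVP raises the barrier, counted from the reactant at its lowest located minimum, by 8.4 kcal/mol, both in electronic energy in the gas phase.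

With the shifts on the board, we write the barriers themselves beside them: with the saddle point and the minima on both sides kept as optimised at B3LYP-D3(BJ)/def2-SVP, the barrier in electronic energy above the reactant at its lowest located minimum in the gas phase comes to 22.4 kcal/mol at B3LYP-D3(BJ)/def2-SVP, 24.9 kcal/mol at B3LYP/def2-SVP, 24.4 kcal/mol at B3LYP-D3(BJ)/def2-TZVP, 30.8 kcal/mol at ωB97M-V/def2-TZVP, 29.1 kcal/mol at ωB97X-D/6-311+G(d,p) and 28.6 kcal/mol at ωB97X-D/def2-SVP.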